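`c1coc([CH2:7][OH:4])n1.C[N:3]=[CH2:6]`

Let me read the drawing. C7 sits on the ring carbon between the oxygen and the nitrogen of the oxazole ring. It carries O4 and H7. O4 carries H4. On the other partner, N3 carries a methyl group and is double-bonded to C6, a methylene end. The whole change, as drawn: `c1coc([CH2:7][OH:4])n1.C[N:3]=[CH2:6]>>c1coc([CH:7]=[O:4])n1.C[NH:3][CH3:6]`. As drawn, from left to right, this step is an uncatalysed transfer of two hydrogens from an alcohol to an imine.

I list the bonds. H7-C7 breaks and O4-H4 breaks. H7-C6 forms and H4-N3 forms. So H7 goes from C7 to C6, and H4 goes from O4 to N3. C7-O4 rises to a double bond and C6-N3 drops to a single bond.

What would one expect from the structures alone? The forecaster reasoned that N3 would act as a base and that O4-H4 would give up H4 to it. The forecaster expected O4-H4 to change before H7-C7. It argued that breaking H7-C7 would be the hard part and would set the barrier. It concluded that the path would run in two stages, with O4-H4 in the first and H7-C7 with H7-C6 in the second. It judged that the single transition state would sit centrally.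

Now I need the ground rules for every figure. The setting, unless another is named: electronic energy, B3LYP-D3(BJ)/def2-SVP, the gas phase, with a barrier measured from the complex of the two partners. Bond orders are Wiberg bond orders in the IAO basis and charges are IAO charges.

I look at H4, caught between O4 and N3, and at H7 on C7. At 2% of the stretch of the path in which the bonds change, the electronic energy at B3LYP-D3(BJ)/def2-SVP in the gas phase is 14.1 kcal/mol above the complex of the two partners, with H7-C6 at 1.93 Å (bond order 0.05), H4-N3 at 1.60 Å (0.16), H7-C7 at 1.12 Å (0.87), O4-H4 at 0.99 Å (0.71).

Where does the transition state lie? The transition state is reached at 41% of the stretch of the path in which the bonds change. The blind forecast that the transition state would be central holds: judged by how far the bond changes have come at the transition state, 48% on average (under 40% early, over 60% late), the transition state is central; the per cent of the stretch says where it lies on the way, which is another measure.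

How high does it stand? The calculation gives a barrier of 36.8 kcal/mol in electronic energy above the complex of the two partners at ωB97M-V/def2-TZVP//B3LYP-D3(BJ)/def2-SVP in the gas phase. Along the path itself, the figure is a barrier of 29.6 kcal/mol in electronic energy above the complex of the two partners at B3LYP-D3(BJ)/def2-SVP in the gas phase. The blind forecast of 38.0 kcal/mol for the barrier in electronic energy above the complex of the two partners at B3LYP-D3(BJ)/def2-SVP in the gas phase turned out 8.4 kcal/mol too high.

What about the pair of bonds at H4? O4-H4 and H4-N3 are about equally far along at the transition state. And the pair at H7? H7-C7 and H7-C6 are about equally far along at the transition state.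

Which changes sooner, O4-H4 or H7-C7? O4-H4 reaches half of its change at 36% of the stretch of the path in which the bonds change, and H7-C7 reaches half of its change at 48% of that stretch. The blind forecast that O4-H4 would change before H7-C7 along the path has the numbers leaning in its favour: they put O4-H4 ahead, though not by enough on every measure for a firm call.

Do the bonds change in one sweep or in separate phases? The forecast that the path would run in two stages does not hold: along the path the bonds change in one stage.

One more look, at H7 between C7 and C6 and at H4 between O4 and N3. At 48% of the stretch of the path in which the bonds change, the electronic energy at B3LYP-D3(BJ)/def2-SVP in the gas phase is 28.4 kcal/mol above the complex of the two partners, with H7-C6 at 1.45 Å (bond order 0.45), H4-N3 at 1.08 Å (0.68), H7-C7 at 1.37 Å (0.46), O4-H4 at 1.45 Å (0.21). The point at 48% of that stretch is not the path's end: its energy stands 31.3 kcal/mol above the minimum at the product end of the path. The step has a -2.9 kcal/mol reaction energy in electronic energy between the minima at the two ends of the path at B3LYP-D3(BJ)/def2-SVP in the gas phase.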